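Start with what you can read off the drawing. You have two bicyclic reactants, `C[C@@H:11]1[CH2:3][C@H:7]2[CH:9]=[CH:1][C@@H:5]1[CH:8]=[CH:10]2` for the methyl member and `F[C@@H:11]1[CH2:3][C@H:7]2[CH:10]=[CH:8][C@@H:5]1[CH:1]=[CH:9]2` for the fluoro member. Each holds a six-membered ring with double bonds between C10 and C8 and between C1 and C9. A two-carbon bridge of C11 and C3 joins C5 to C7. C3 is a plain methylene in both. The only difference is the group on C11, methyl in one and fluorine in the other.

What has to happen? Two bonds break, C5-C11 and C7-C3. The ring leaves as benzene, and C11-C3 rises to a double bond. The methyl member gives propene and the fluoro member gives fluoroethene. Where, then, does the change sit? It sits directly on C11, an atom that loses a bond.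

What would you expect from the structures alone? The forecaster reasoned that the ring would supply the same drive in both members. It thought a methyl group would sit comfortably on a carbon turning into an alkene carbon. It argued that fluorine would prefer a tetrahedral carbon and would resist that flattening. The forecaster expected part of this penalty to be felt at the transition state. It concluded that the methyl member would have the lower barrier and named a figure for the gap.

What follows is electronic energy at ωB97M-V/def2-TZVP on geometries from B3LYP-D3(BJ)/def2-SVP in the gas phase wherever nothing else is named, with each barrier counted from the reactant at its lowest located minimum. Take the order of the two members: the blind forecast that the methyl member would have the lower barrier holds: the barrier in electronic energy above the reactant at its lowest located minimum at ωB97M-V/def2-TZVP//B3LYP-D3(BJ)/def2-SVP in the gas phase for the methyl member, 35.5 kcal/mol, is lower than that for the fluoro member, 39.0 kcal/mol. Now the size of the gap. The blind forecast of 2.5 kcal/mol for the gap by which the methyl member would lie below the other, both barriers taken in electronic energy above the reactant at its lowest located minimum at ωB97M-V/def2-TZVP//B3LYP-D3(BJ)/def2-SVP in the gas phase, came out 1.0 kcal/mol too small, which counts as a hit. Going from the methyl group to fluorine on C11, the barrier in electronic energy above the reactant at its lowest located minimum at ωB97M-V/def2-TZVP//B3LYP-D3(BJ)/def2-SVP in the gas phase of the fluoro member lies 3.5 kcal/mol above that of the methyl member.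

Now you look inside each transition state. The bond orders are of Wiberg's kind, in the IAO basis and the charges are IAO charges, at B3LYP-D3(BJ)/def2-SVP. How far has C5-C11 come, the bond on the carbon that carries the group, and how far has C7-C3 come? At the transition state of the methyl member, C5-C11 and C7-C3 are about equally far along, and C5-C11 and C7-C3 are about equally far along at the transition state of the fluoro member. As for its place on the path, the transition state is central in both members. Set the two members side by side and the two members are about the same in the share of its change in bond order that C7-C3 has made, the share of its change in bond order that C5-C11 has made, the charge on C7 and the charge on C5, all at the transition state.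

So what differs? Look at C11, where the group stands: the charge on C11 at the transition state of the fluoro member, 0.15 e, is more positive than that at the transition state of the methyl member, -0.12 e. Its partner in the bridge is C3, and there the charge on C3 at the transition state of the methyl member, -0.28 e, is more positive than that at the transition state of the fluoro member, -0.31 e.

Where does the step end? For the two members, the reaction energy in electronic energy between the separate, relaxed molecules of the two sides at ωB97M-V/def2-TZVP//B3LYP-D3(BJ)/def2-SVP in the gas phase for the fluoro member, 1.3 kcal/mol, is higher than that for the methyl member, -1.9 kcal/mol. Finally, take the barriers at the level of the geometries: the barrier in electronic energy above the reactant at its lowest located minimum at B3LYP-D3(BJ)/def2-SVP in the gas phase for the methyl member, 28.5 kcal/mol, is lower than that for the fluoro member, 31.6 kcal/mol.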